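`[BH3-:3][NH3+:5].N#Cc1ccc([C:9](C2CC2)=[O:7])cc1`

C9 is the carbonyl carbon, double-bonded to O7, and it carries a cyclopropyl ring and an aryl ring. The other partner is ammonia borane, `[BH3-:3][NH3+:5]`, with H3 on B3 and H5 on N5. B3-H3 breaks and H3-C9 forms, while H5-N5 breaks and H5-O7 forms.

What differs between the two reactions? The ketone `N#Cc1ccc([C:9](=[O:7])C2CC2)cc1` has a cyano group on the aryl ring, para to the ring carbon that bears C9, and `O=C(c1ccc(F)cc1)C1CC1` has a fluorine in that place. The varied group stands on no reacting atom and next to none. It sits further off.

What should such a remote change do? The forecaster reasoned that the delivery of hydride to C9 would set the height of the barrier. It reasoned that a group making C9 more electrophilic would lower that barrier. The forecaster thought that a para cyano group would pull density out of the ring and the carbonyl, and that it would ease the negative charge developing on the oxygen-carbon fragment. It reasoned that a para fluorine would withdraw by induction and donate into the ring, with the two effects nearly cancelling. The forecaster expected the 4-cyanophenyl member to have the lower barrier, and it guessed a size for the gap.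

Barriers are counted from the separated molecules; unless something else is named they are given in electronic energy, in the gas phase, at ωB97M-V/def2-TZVP//B3LYP-D3(BJ)/def2-SVP. Concerning the order of the two members, the blind forecast that the 4-cyanophenyl member would have the lower barrier holds: the barrier in electronic energy above the separated molecules at ωB97M-V/def2-TZVP//B3LYP-D3(BJ)/def2-SVP in the gas phase for the 4-fluorophenyl member, 8.9 kcal/mol, is higher than that for the 4-cyanophenyl member, 7.3 kcal/mol. The blind forecast of 2.0 kcal/mol for the gap by which the 4-cyanophenyl member would lie below the other, both barriers taken in electronic energy above the separated molecules at ωB97M-V/def2-TZVP//B3LYP-D3(BJ)/def2-SVP in the gas phase, came out 0.4 kcal/mol too large, which counts as a hit. In the calculation, the barrier in electronic energy above the separated molecules at ωB97M-V/def2-TZVP//B3LYP-D3(BJ)/def2-SVP in the gas phase of the 4-cyanophenyl member lies 1.6 kcal/mol below that of the 4-fluorophenyl member.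

How far has each bond come at the transition state? The bond orders are of Wiberg's kind, in the IAO basis, at B3LYP-D3(BJ)/def2-SVP. Start at C9, the atom that carries the aryl ring and receives H3. B3-H3 and H3-C9 are about equally far along at the transition state of the 4-cyanophenyl member, and B3-H3 and H3-C9 are about equally far along at the transition state of the 4-fluorophenyl member. Then comes H5, on its way from N5 to O7: at the transition state of the 4-cyanophenyl member, H5-O7 and H5-N5 are about equally far along, and at the transition state of the 4-fluorophenyl member, H5-O7 and H5-N5 are about equally far along.

How do the two transferring hydrogens compare within the cyano case? Between them, at the transition state of the 4-cyanophenyl member, H5-O7 is less advanced than B3-H3, and at the transition state of the 4-cyanophenyl member, B3-H3 is further along than H5-N5. Member against member, the two members are about the same in the H5-O7 distance, the H3-C9 distance, the H5-N5 distance, the B3-H3 distance, the share of its change in bond order that H5-O7 has made, the share of its change in bond order that H3-C9 has made, the share of its change in bond order that H5-N5 has made and the share of its change in bond order that B3-H3 has made, all at the transition state.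

Where does the step end? Each reaction gives `BN` and an alcohol, and the reaction energy in electronic energy between the separate, relaxed molecules of the two sides at ωB97M-V/def2-TZVP//B3LYP-D3(BJ)/def2-SVP in the gas phase for the 4-cyanophenyl member, -17.4 kcal/mol, is lower than that for the 4-fluorophenyl member, -15.8 kcal/mol.

And the barriers from the method that made the geometries? The barrier in electronic energy above the separated molecules at B3LYP-D3(BJ)/def2-SVP in the gas phase for the 4-fluorophenyl member, 3.7 kcal/mol, is higher than that for the 4-cyanophenyl member, 2.2 kcal/mol.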